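The bonds at stake in `C[C:3]#[N+:8][N-:7]/[C:5](C)=[C:2](/F)[CH3:1]>>C/[CH:3]=[N:8]/[N:7]=[C:5](/C)[C:2](F)=[CH2:1]` are H1-C3, which forms, and H1-C1, which breaks. The step drawn here, read from left to right, is a [1,6] shift of hydrogen from a methyl group, cis to the dipole on the far carbon of the vinyl group, to the nitrile carbon of an N-vinyl nitrile imine, giving an azine. This shift is one of two rival steps of this nitrile imine, and this calculation does not show it to beat the other, ring closure to a 4H-pyrazole. On the left stands the nitrile imine, an open chain with a formal plus charge on N8, a formal minus charge on N7 and a triple bond N8-C3. C1 and C3 are the two ends of the chain C1, C2, C5, N7, N8, C3, six atoms long. C1 begins as the carbon of a methyl group on C2, and C2 also bears the fluorine; further methyl groups stand on C3 and C5. On the right stands the azine, a chain with no formal charges, in which C3 bears the former H1 and C1 is a methylene end. C1-C2 rises to a double bond, and C5-N7 rises to a double bond. C2-C5 drops to a single bond. N8-C3 is drawn as a double bond on the product side. Throughout this class one molecule becomes another; everything here is at B3LYP-D3(BJ)/def2-SVP in the gas phase, the geometries and harmonic frequencies too; both reaction energies are differences between the reactant and the product, each at its lowest located minimum, product side less reactant side. In electronic energy the reaction energy is -19.3 kcal/mol, with zero-point energy -18.9 kcal/mol: this step's correction comes to +0.4 kcal/mol. With the count of molecules unchanged no vibration is won from free motion or lost to it; each vibration holds zero-point energy even at absolute zero, and the correction comes from how stiff the vibrations are on either side. Over all 17,607 computed steps in which one molecule becomes another, whatever their class, none larger than 26 non-hydrogen atoms, the corrections have their median at 0.0 kcal/mol; -0.9 kcal/mol to +1.9 kcal/mol holds four in five; for any such step of a class not counted here the rule by the count of molecules lets the electronic reaction energy stand as the estimate; margin 1.9 kcal/mol. In this one class 99 steps are counted: median correction +0.7 kcal/mol, four fifths of them between +0.3 kcal/mol and +1.0 kcal/mol; the step told here stands inside that range. With the class known, add 0.7 kcal/mol to a further step's electronic reaction energy to get the one with zero-point energy, with a margin of 0.4 kcal/mol, and at least four in five of the counted corrections lie that near the median; the two margins come from how far the corrections scatter; the error of the level itself is in neither; this class's margin exceeds half of its median correction (0.4 kcal/mol against 0.7 kcal/mol): four in five counted steps are corrected the same way, by anything from +0.3 kcal/mol to +1.0 kcal/mol, so the class's rule gives the sign rather than the amount. On this step the rule by the count of molecules adds nothing: -19.3 kcal/mol against -18.9 kcal/mol computed, 0.4 kcal/mol apart, inside the count's margin of 1.9 kcal/mol. With the class known, -19.3 kcal/mol plus 0.7 kcal/mol comes to -18.6 kcal/mol, which leaves 0.3 kcal/mol to the computed -18.9 kcal/mol, inside the class's margin of 0.4 kcal/mol; of the two the class's rule lands nearer.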